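A: The forecaster had the structures, the bonds that change, the level and the medium. It had no number of the calculation. The step as drawn is `CC(=O)Oc1ccccc1-[c:9]1[n:6][n:5][n:3](C)[n:7]1>>CC(=O)Oc1ccccc1[C:9]#[N+:7][N-:3]C.[N:6]#[N:5]`.

B: What kind of step is that?

A: The step drawn here, read from left to right, is a loss of dinitrogen from a 2,5-disubstituted tetrazole to a nitrile imine.

B: Read me the structure before anything else.

A: The tetrazole ring has five atoms. Going round, they are C9, N6, N5, N3 and N7. N3 carries the methyl group. C9 carries a benzene ring, with the ester group on the position next to the point of attachment.

B: And what has to go?

A: C9-N6 and N3-N5 break. N5 and N6 leave as dinitrogen. C9, N7 and N3 stay joined in a chain, drawn with a triple bond between C9 and N7, a positive formal charge on N7 and a negative one on N3.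

B: How did the forecaster get from that drawing to an energy?

A: The forecaster reasoned that a stabilised ring would give way to a high-energy dipole. It argued that dinitrogen would be very stable. The forecaster concluded that the net step should be noticeably uphill in electronic energy.

B: Did the substituents enter its thinking?

A: It thought that the aryl group on C9 could conjugate with the developing dipole and ease the barrier a little. The methyl group on N3 was thought to give no special help. The forecaster inferred one figure for the barrier from these points.

B: And the look of the saddle point?

A: The forecaster reasoned that an uphill step should give a transition state resembling the products, with both breaking bonds well stretched. It concluded that the transition state would be late.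

B: What about the two lengths?

A: The forecaster argued that the bond between carbon and nitrogen should end up somewhat longer than the one between the two nitrogens. It assumed one length for C9-N6 and one for N3-N5.

B: Then on to the calculation. What does the whole step cost?

A: The level is ωB97M-V/def2-TZVP//B3LYP-D3(BJ)/def2-SVP in the gas phase and the energies are given in electronic energy, unless something else is named; a barrier is counted from the minimum at the reactant end of the path. The path has a single stage. For the loss of dinitrogen, the calculation finds a reaction energy in electronic energy between the minima at the two ends of the path at ωB97M-V/def2-TZVP//B3LYP-D3(BJ)/def2-SVP in the gas phase that comes to 23.7 kcal/mol.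

B: And how high is the climb on the way there?

A: The transition state comes with a barrier in electronic energy above the minimum at the reactant end of the path at ωB97M-V/def2-TZVP//B3LYP-D3(BJ)/def2-SVP in the gas phase that comes to 51.0 kcal/mol. The blind forecast of 42.0 kcal/mol for the barrier in electronic energy above the minimum at the reactant end of the path at ωB97M-V/def2-TZVP//B3LYP-D3(BJ)/def2-SVP in the gas phase was 9.0 kcal/mol too low.

B: Take the carbon-nitrogen bond next.

A: The optimised structures have a C9-N6 distance of 1.36 Å at the reactant end of the path and a C9-N6 distance of 1.83 Å at the transition state. The forecast of 2.15 Å for C9-N6 was 0.32 Å too long.

B: And the bond between the two nitrogens?

A: Here the computed geometries show an N3-N5 distance of 1.33 Å at the reactant end of the path and an N3-N5 distance of 2.13 Å at the transition state. The forecast of 2.00 Å for N3-N5 was 0.13 Å too short, which counts as a hit. The guess that C9-N6 would be longer than N3-N5 at the transition state did not hold.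

B: What do the atoms carry while those bonds open?

A: The charges are IAO charges and the bond orders are of Wiberg's kind, in the IAO basis, at B3LYP-D3(BJ)/def2-SVP. The methylated nitrogen shows 0.15 e on N3 at the reactant end of the path and -0.17 e on N3 at the transition state. The ring nitrogen bound to C9 shows -0.21 e on N6 at the reactant end of the path and -0.07 e on N6 at the transition state. The ring carbon itself shows 0.17 e on C9 at the reactant end of the path and 0.11 e on C9 at the transition state.

B: What is the state of the bonds at the saddle point?

A: The bond order of N3-N5 at the transition state, 0.34, is smaller than that of C9-N6, 0.51. The same structure also shows C9-N7 with a bond order of 1.86 at the transition state alongside N5-N6 with a bond order of 2.51.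

B: How do the two breaking bonds read as shares of their whole change?

A: C9-N6 has made 62% of its change in bond order, and N3-N5 has made 74% of its change in bond order. On average the two breaking bonds stand at 68% of their change in bond order, with a synchronicity of 0.91 at the transition state. The blind forecast that the transition state would be late holds: the transition state is late.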